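Student: If I swap the methoxy group for an ethyl group on the carbon that carries the cyano group, what does that do to the nitrile-to-isonitrile step?

Tutor: Begin with the one change. The methoxy member is `CO[C:4](C)(C)[C:8]#[N:5]`, and the ethyl member is `CC[C:4](C)(C)[C:8]#[N:5]`. Both have two methyl groups and the cyano group on C4; the fourth group on C4 is bound through oxygen in one and through a methylene carbon in the other. So the varied group sits directly on an atom that takes part in both bond changes. The step itself reads `CO[C:4](C)(C)[C:8]#[N:5]>>CO[C:4](C)(C)[N+:5]#[C-:8]`. Between reactant and product, C4-C8 breaks and C4-N5 forms, and at the saddle point C4, C8 and N5 make a ring of three atoms.

Three questions are open. How high is each barrier? How long are the two changing bonds at each saddle point? What charge sits on the three ring atoms there?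

For the energies, barriers are counted from the reactant as the data set optimised it; unless something else is named they are given in electronic energy, in the gas phase, at ωB97X-D3/def2-TZVP. The energies at ωB97X-D3/def2-TZVP are those of the data set of Grambow, Pattanaik and Green; the set checked for each saddle point that the motion of the imaginary mode fits the bonds that change and reports no path followed down from any of them; bond orders, charges and any energy named at B3LYP-D3(BJ)/def2-SVP are ours, on the data set's geometries. The calculation gives the effect of the swap directly: going from the methoxy member to the ethyl member raises the barrier in electronic energy at ωB97X-D3/def2-TZVP in the gas phase (above the reactant as the data set optimised it) by 9.4 kcal/mol, from 53.1 kcal/mol to 62.5 kcal/mol.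

Now the saddle points. The varied group stands on C4, and in the reactant C4 holds the cyano group through C8. For that bond the calculation finds that C4-C8 at the transition state of the methoxy member, 2.21 Å, is longer than that bond at the transition state of the ethyl member, 1.88 Å. For the bond to nitrogen, C4-N5 at the transition state of the ethyl member, 1.96 Å, is shorter than that bond at the transition state of the methoxy member, 2.31 Å.

To speak of charge and of how far a bond has changed, a convention is needed: bond orders are Wiberg bond orders in the IAO basis and charges are IAO charges, at B3LYP-D3(BJ)/def2-SVP on the data set's geometries. Within one saddle point, at the transition state of the methoxy member, C4-N5 is less advanced than C4-C8. As for position, the transition state is central in both members.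

Next the charges, beginning at the carbon that bears the varied group. According to the calculation, the charge on C4 at the transition state of the ethyl member, 0.20 e, is more negative than that at the transition state of the methoxy member, 0.40 e. On the two atoms of the cyano group, the charge on C8 at the transition state of the ethyl member, -0.12 e, is more positive than that at the transition state of the methoxy member, -0.26 e, and the charge on N5 at the transition state of the methoxy member, -0.33 e, is more negative than that at the transition state of the ethyl member, -0.23 e.

Where does each step come out in energy? The calculation finds that the reaction energy in electronic energy at ωB97X-D3/def2-TZVP in the gas phase (between the two sides as the data set optimised them) for the ethyl member, 18.5 kcal/mol, is higher than that for the methoxy member, 15.7 kcal/mol.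

Which C4-N5 distance at the transition state goes with which barrier?

In this pair the lower barrier in electronic energy at ωB97X-D3/def2-TZVP in the gas phase goes with the longer C4-N5 distance at the transition state.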